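At the reactant end of the path, before any bond has started to change, stands one molecule, and the whole reaction as drawn runs from it: `C[N:4]1[C:3](=[O:5])[C:7](=O)[C:1](Cl)=[C:6]1c1cc(F)cc(F)c1>>C/[N:4]=[C:6](\c1cc(F)cc(F)c1)[C:1](Cl)=[C:7]=O.[C-:3]#[O+:5]`. The step drawn here, read from left to right, is a loss of carbon monoxide from a pyrrole-2,3-dione to an imidoylketene. The reactant `CN1C(=O)C(=O)C(Cl)=C1c1cc(F)cc(F)c1` is a five-membered ring of one nitrogen and four carbon atoms. Read around the ring by its labels, `C[N:4]1[C:3](=[O:5])[C:7](=O)[C:1](Cl)=[C:6]1c1cc(F)cc(F)c1` runs N4, C3, C7, C1, C6, and C6 is bonded back to N4. N4 carries a methyl group and so has three single bonds to carbon. C3 is a carbonyl carbon, double-bonded to O5 and single-bonded to N4 and C7; N4, C3 and O5 make up an amide unit. C7, the next ring atom, is a second carbonyl carbon, whose oxygen bears no label, and it is single-bonded to C3 and C1. The two carbonyl groups thus stand on neighbouring ring atoms. C1 carries a chlorine atom and is double-bonded to C6. C6 carries a difluorophenyl group, a benzene ring with fluorine atoms at both meta positions, and is single-bonded to N4. The groups at the reacting atoms are therefore the methyl group on N4, the chlorine atom on C1 and the difluorophenyl group on C6, while C3 and C7 bear oxygen alone.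

Two bonds break, N4-C3 and C3-C7. These are the two ring bonds of C3, and with them C3 and O5 leave the ring as carbon monoxide, `[C-:3]#[O+:5]`, drawn with a triple bond, a negative formal charge on C3 and a positive one on O5. The remaining atoms make up the open chain `C/[N:4]=[C:6](\c1cc(F)cc(F)c1)[C:1](Cl)=[C:7]=O`. In it, N4-C6 rises to a double bond, and N4 becomes an imine nitrogen that still carries its methyl group. C1-C6 drops to a single bond. C7-C1 rises to a double bond, and C7 keeps its double bond to oxygen, which gives a ketene unit running from C1 through C7 to that oxygen. C6 keeps the difluorophenyl group, and C1 keeps the chlorine atom. Every bond in the two products joins atoms that are already bonded in the reactant.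

How far a bond has come means the share that it has made of its change in Wiberg bond order between the path's two ends; energies are electronic, at B3LYP-D3(BJ)/def2-SVP, in the gas phase, counted from the minimum at the reactant end of the path. The barrier comes to 49.9 kcal/mol, the reaction energy to +42.1 kcal/mol. The saddle point in numbers: N4-C3 2.16 Å (bond order 0.26) and C3-C7 2.29 Å (bond order 0.22). On the mean the two breaking bonds have come 76% of their way at the saddle point; the 227 steps of its class computed alike show a median of 74%, eight of ten between 71% and 77%: this step lies at the upper edge of that span, within a point of its end. These steps split at their median reaction energy, +38.0 kcal/mol: the less uphill half has its saddle points at a median of 73%, the other half at 76%: in this class the bonds have come less far at the saddle points of the less uphill steps; this step is of the more uphill half. Taken class by class, 167 classes computed alike: the classes' saddle points lie at a median of 26% in the third with the most downhill median reaction energies (-107.9 kcal/mol to -35.0 kcal/mol), 39% in the middle third, 51% in the third at the uphill end (-7.8 kcal/mol to +38.4 kcal/mol); this step's class, at +38.0 kcal/mol, belongs to the last third; for related steps textbooks know this direction, the more downhill the earlier the saddle point, as the Hammond postulate. Within 3 points of the median of this step's class: there lie eight of ten or more of its steps, and so much a next step of the class has to allow for; less far the less uphill that next step is. With the geometries unchanged, a better level, ωB97M-V/def2-TZVP, gives this step a reaction energy of +33.2 kcal/mol. At ωB97M-V/def2-TZVP the median reaction energy for this step's class would be about +29 kcal/mol in place of +38.0 kcal/mol.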